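`C[C@@:3]1(CC#N)[CH2:2][O:7][C:8]1=O>>C[C:3](CC#N)=[CH2:2].O=[C:8]=[O:7]`

`CN(C)C(=O)[C@:3]1(C)[CH2:2][O:7][C:8]1=O>>CN(C)C(=O)[C:3](C)=[CH2:2].O=[C:8]=[O:7]`

One class holds both reactions shown: taken from left to right as drawn, either one is a loss of carbon dioxide from a beta-lactone ([2+2] cycloreversion to an alkene).

The cyanomethyl member and the dimethylcarbamoyl member share their core: on the left-hand side of each stands a single molecule, a beta-lactone, whose four-membered ring holds one oxygen atom and one carbonyl carbon. In that ring C3 is joined to C2 and to C8, and O7 links C8 to C2. On the right-hand side of each stand two molecules, an alkene and carbon dioxide. The alkene holds C3 and C2; the carbon dioxide holds C8, O7 and the carbonyl oxygen of the ring. In both reactions the bonds C3-C8 and C2-O7 break, C3-C2 rises to a double bond, and O7-C8 rises to a double bond. The one group that changes is the substituent on C3, itself an atom whose bonds change. In the cyanomethyl member it is joined to C3 by its methylene carbon, which bears the cyano group. In the dimethylcarbamoyl member it is joined to C3 by its carbonyl carbon, which bears the dimethylamino nitrogen. On the right-hand side each group sits on C3, now a carbon of the double bond to C2.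

What is compared throughout is the electronic reaction energy at B3LYP-D3(BJ)/def2-SVP; the structures of reactants and products were optimised once, in the gas phase, and both media use them; reaction energies are ranked with their signs, the more negative being the lower, and not ranked at 1.0 kcal/mol or less apart; either member's reaction energy is a difference between the separate, relaxed molecules of the two sides: right-hand side less left-hand side.

In the gas phase the reaction energy of the cyanomethyl member is -12.1 kcal/mol and that of the dimethylcarbamoyl member -9.7 kcal/mol, so that the cyanomethyl member lies 2.4 kcal/mol lower.

Taken in a conductor-like polarizable continuum model of acetonitrile, the reaction energy is -9.5 kcal/mol in the cyanomethyl member's case and -8.9 kcal/mol in the dimethylcarbamoyl member's; the two differ by 0.6 kcal/mol: too close to call.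

Run the dimethylcarbamoyl member's reaction forwards and the cyanomethyl member's backwards, on paper: the energy of that exchange is the dimethylcarbamoyl member's reaction energy less the cyanomethyl member's.

The step from the gas phase to the conductor-like model of acetonitrile changes the reaction energy of the cyanomethyl member by +2.6 kcal/mol and that of the dimethylcarbamoyl member by +0.8 kcal/mol; the difference was +2.4 kcal/mol and becomes +0.6 kcal/mol: a change of 1.8 kcal/mol.

Within the class (196 counted pairs from 106 reactions), the median shift of a reaction energy is 2.7 kcal/mol in size, the median change of a difference 0.6 kcal/mol; eight in ten differences change by 1.0 kcal/mol or less; 140 pairs can be ranked in the gas phase, and in the conductor-like model of acetonitrile the ranking is unchanged in 120, reversed in none and lost, as too close, in 20; this pair was itself counted for the class.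

On a further pair from this class, the difference in the gas phase is kept as the estimate in the conductor-like model of acetonitrile, with 1.0 kcal/mol either way covering eight cases out of ten; in 120 of the 140 ranked pairs the lower member stays the same; single reaction energies are shifted at least twice as much, 2.7 kcal/mol against 0.6 kcal/mol in the median; the 1.0 kcal/mol reflects how the differences scatter, not how accurate the continuum model is.

Held against that rule, this pair's difference changes by 1.8 kcal/mol, outside the rule's 1.0 kcal/mol; in the gas phase the lower reaction energy belongs to the cyanomethyl member; in the conductor-like model of acetonitrile the call is too close.

How often such an estimate holds was counted on some computed cases of the class; for further cases it may hold less often.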